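`FC(F)[C:4]#[N+:3][CH2-:9].C/[N:7]=[CH:5]/CC(F)(F)F`

You have two bonds to make here, C4-C5 and C9-N7, in this step: `FC(F)[C:4]#[N+:3][CH2-:9].C/[N:7]=[CH:5]/CC(F)(F)F>>C[N:7]1[CH2:9][N:3]=[C:4](C(F)F)[C@@H:5]1CC(F)(F)F`. No bond has to break outright, N3-C4 drops from a triple to a double bond, and C5-N7 drops to a single bond. The drawn product is a five-membered ring. As drawn, from left to right, this step is a 1,3-dipolar cycloaddition of a nitrile ylide to an imine. Partner A is `[CH2-:9][N+:3]#[C:4]C(F)F`, which bears N3, C4 and C9, and partner B is `C/[N:7]=[CH:5]/CC(F)(F)F`, which bears C5 and N7.

Now look at the groups beside the reacting atoms. C4 carries a difluoromethyl group, C5 carries a hydrogen and a trifluoroethyl group, N7 carries a methyl group, and C9 is a methylene end. So what is open? Does one end of partner A bind ahead of the other at the transition state? Which partner gives electrons? How high is the climb?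

Start with the geometry of the saddle point. The optimised structure has C4-C5 at 2.33 Å and C9-N7 at 2.31 Å at the transition state. For comparison, the finished ring has C4-C5 at 1.52 Å at the product end of the path and C9-N7 at 1.47 Å.

How far has each new bond come? By bond order is meant the Wiberg bond order in the IAO basis, by charge the IAO charge, at B3LYP-D3(BJ)/def2-SVP. C4-C5 stands at 26% of its change in bond order at the transition state, and C9-N7 stands at 24% of its change in bond order. Is either bond ahead, then? At the transition state, C4-C5 and C9-N7 are about equally far along. And the bonds already present in the partners? At the saddle point you find a bond order of 1.68 for C5-N7 at the transition state and a bond order of 1.51 for C9-N3. Where between reactant and product does this structure lie? This is an early transition state, and the path has a single stage.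

Which way does the charge go? Partner A has given up 0.09 e of charge at the transition state, and partner B has taken up 0.09 e of charge at the transition state. What about the frontier orbitals of the separate partners? The gap from the HOMO of partner B to the LUMO of partner A at B3LYP-D3(BJ)/def2-SVP, 6.1 eV, is larger than the gap from the HOMO of partner A to the LUMO of partner B at B3LYP-D3(BJ)/def2-SVP, 5.7 eV.

That leaves the energies, the climb and the end of the step. The setting, unless another is named: electronic energy, B3LYP-D3(BJ)/def2-TZVP//B3LYP-D3(BJ)/def2-SVP, the gas phase, with a barrier measured from the complex of the two partners. For the climb, the calculation gives a barrier of 11.8 kcal/mol above the complex of the two partners, in electronic energy at B3LYP-D3(BJ)/def2-TZVP//B3LYP-D3(BJ)/def2-SVP in the gas phase. And where does the step end? The path closes with a reaction energy of -50.6 kcal/mol between the minima at the two ends of the path, in electronic energy at B3LYP-D3(BJ)/def2-TZVP//B3LYP-D3(BJ)/def2-SVP in the gas phase. B3LYP-D3(BJ)/def2-TZVP puts this step's reaction energy too high: on the same geometries ωB97M-V/def2-TZVP gives -61.7 kcal/mol.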